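`CN(C)C(=O)[C:7]1=[CH:2][CH2:6][CH2:3]1>>CN(C)C(=O)[C:7]([CH:2]=[CH2:6])=[CH2:3]`

`O=C(C(F)(F)F)[C:7]1=[CH:2][CH2:6][CH2:3]1>>O=C(C(F)(F)F)[C:7]([CH:2]=[CH2:6])=[CH2:3]`

The two reactions drawn here belong to one class: read from left to right, each is an electrocyclic ring opening of a cyclobutene.

The single change between the two structures is the group on C7. In the dimethylcarbamoyl member, C7 carries a carbonyl carbon bearing a dimethylamino nitrogen; in the trifluoroacetyl member, it carries a carbonyl carbon bearing a trifluoromethyl group. The rest of the drawing is identical. Each reactant is a four-membered carbon ring, running C7, C2, C6, C3, with a double bond at C2-C7; C2 has one hydrogen, and C6 and C3 are methylene carbons. For both reactions: one ring bond breaks, C6-C3, and no new bond forms between atoms that were unconnected. C2-C7 drops to a single bond. C2-C6 rises to a double bond. C7-C3 rises to a double bond. Where the varied group sits: C7 is no end of the breaking bond, but it is bonded directly to C3, which is one end. The carbonyl carbon and the atoms beyond it keep their bonds as drawn. Each product is an open chain of four carbons, C3, C7, C2, C6: a diene with methylene ends at C3 and C6, its group still on C7.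

Which barrier is the lower is said only for gaps over 1.0 kcal/mol; both members' barriers are counted from the reactant at its lowest located minimum; all barriers here are electronic energies from one level, B3LYP-D3(BJ)/def2-SVP; the geometries come from the gas phase for both media.

In the gas phase one finds a barrier of 35.8 kcal/mol for the dimethylcarbamoyl member and of 34.1 kcal/mol for the trifluoroacetyl member; between the two lies a gap of 1.7 kcal/mol, the trifluoroacetyl member being the lower.

The dimethylcarbamoyl member's barrier stands at 35.5 kcal/mol and the trifluoroacetyl member's at 33.6 kcal/mol in a conductor-like polarizable continuum model of acetonitrile; the gap is 1.9 kcal/mol, and the lower barrier is the trifluoroacetyl member's.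

From the gas phase to the conductor-like model of acetonitrile the dimethylcarbamoyl member's barrier moves by -0.3 kcal/mol and the trifluoroacetyl member's by -0.5 kcal/mol; with its sign, as the trifluoroacetyl member's barrier less the dimethylcarbamoyl member's, the gap reads -1.7 kcal/mol and then -1.9 kcal/mol: a move of 0.2 kcal/mol.

Over 177 counted pairs, made of 120 reactions of this class, barriers move by 0.2 kcal/mol in the median, gaps by 0.2 kcal/mol, each taken without its sign; in eight of ten pairs the gap moves by 0.4 kcal/mol at most; 110 of the pairs have a gap that is called in the gas phase: in the conductor-like model of acetonitrile the order is kept in 108 of these, turned round in none and too close to call in 2; the count takes in this pair too.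

If a further pair of this class is in question, the gap in the gas phase stands for the gap in the conductor-like model of acetonitrile, give or take 0.4 kcal/mol in eight cases of ten; a barrier's own median move, 0.2 kcal/mol, does not exceed a gap's 0.2 kcal/mol; these numbers leave aside how near the continuum model comes to the truth.

Worked on this pair: a move of 0.2 kcal/mol, within the allowance of 0.4 kcal/mol; the pair's order holds: the trifluoroacetyl member has the lower barrier in the gas phase and in the conductor-like model of acetonitrile.

How often such an estimate holds was counted on some computed cases of the class; for further cases it may hold less often.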